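Student: How high is the barrier when `CC1=NC(=O)C=N1` contracts to `CC1(N=C=O)C=N1`, and what does the saddle point look like?

Tutor: Let me begin where a forecaster began who saw only the two drawings. The forecaster thought at once of a ring contraction that should cost energy. It reasoned that a relaxed conjugated ring would be traded for a small and uncomfortable one, so the product should lie above the reactant. From that the forecaster inferred that the transition state would look like the product. The forecaster reasoned further that the electrons set free at the breaking bond would flow into the growing isocyanate group, and it thought this the main help the step would receive. To the forecaster the array of reacting atoms offered no good orbital match, so the barrier was expected to be high. For the geometry, the forecaster pictured the old ring bond as largely gone and stretched, while the new bond should already be on its way at a shorter distance.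

Now read the structures yourself, with the labels in `C[C:8]1=[N:5][C:2](=O)[CH:4]=N1>>C[C:8]1([N:5]=[C:2]=O)N=[CH:4]1`. The reactant is a ring of five atoms. In it the carbonyl carbon C2 is joined to N5 on one side and to C4 on the other, and C8 bears the methyl group. On the way to the product C2-C4 breaks and C8-C4 forms. That closes a ring of three atoms made of C8, C4 and the unlabelled nitrogen, and it leaves N5, C2 and the oxygen hanging from C8 as an isocyanate group. In the drawings C8-N5 drops to a single bond and C2-N5 rises to a double bond. At the saddle point the reacting atoms C8, N5, C2 and C4 form a ring of four atoms, and the path runs in one stage.

Take the new bond to begin with. The optimised saddle point has a C8-C4 distance of 1.87 Å at the transition state, on the way to a C8-C4 distance of 1.45 Å at the product end of the path. On this distance, the blind forecast of 1.92 Å for C8-C4 at the transition state is 0.05 Å longer than the calculated value and counts as a hit.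

The bond that opens starts from a C2-C4 distance of 1.54 Å at the reactant end of the path. The calculation finds a C2-C4 distance of 2.39 Å at the transition state. The forecast of 2.12 Å for C2-C4 is 0.27 Å shorter than the calculated value.

Distances tell only part of how much bonding is left, and bond orders and charges tell the rest. A word on what these mean here: the bond orders are of Wiberg's kind, in the IAO basis and the charges are IAO charges, at B3LYP-D3(BJ)/def2-SVP. The saddle point shows C8-C4 with a bond order of 0.45 at the transition state and C2-C4 with a bond order of 0.16. The two bonds to N5 appear as C2-N5 with a bond order of 1.63 and C8-N5 with a bond order of 1.15. On the migrating carbon there is a charge of -0.01 e on C4 at the reactant end of the path, and then a charge of -0.21 e on C4 at the transition state. The carbonyl carbon carries a charge of 0.41 e on C2 at the reactant end of the path, and then a charge of 0.54 e on C2 at the transition state. At these carbons the shift runs against the forecaster's guess of a flow toward the isocyanate: C4 gains electron density and C2 loses it, though the charges on N5 and the oxygen are not given.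

How much of its way has each bond covered? Expressed as progress, C8-C4 stands at 46% of its change in bond order, and C2-C4 stands at 84% of its change in bond order. Averaged, the two forming and breaking bonds have made 65% of their change in bond order on average, with a synchronicity of 0.71 at the transition state. Regarding the place of the saddle point on the path, the blind forecast that the transition state would be late holds: this is a late transition state.

That leaves your question about the height, and a convention is needed for it: unless something else is named, an energy here is an electronic energy at ωB97M-V/def2-TZVP on geometries from B3LYP-D3(BJ)/def2-SVP in the gas phase, and a barrier is counted from the minimum at the reactant end of the path. Between the two ends of the path the calculation reports a reaction energy in electronic energy between the minima at the two ends of the path at ωB97M-V/def2-TZVP//B3LYP-D3(BJ)/def2-SVP in the gas phase that comes to 24.2 kcal/mol. For the climb itself, the functional used for the geometries yields a 68.6 kcal/mol barrier in electronic energy above the minimum at the reactant end of the path at B3LYP-D3(BJ)/def2-SVP in the gas phase. The reference method gives a 69.8 kcal/mol barrier in electronic energy above the minimum at the reactant end of the path at ωB97M-V/def2-TZVP//B3LYP-D3(BJ)/def2-SVP in the gas phase. Set against that number, the blind forecast of 41.0 kcal/mol for the barrier in electronic energy above the minimum at the reactant end of the path at ωB97M-V/def2-TZVP//B3LYP-D3(BJ)/def2-SVP in the gas phase lies 28.8 kcal/mol under the calculated value.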